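A: In `CC[C:7](/[CH:4]=[N:6]/C[Si](C)(C)C)=[N+:1]=[N-:8]>>CC[c:7]1[cH:4][n:6](C[Si](C)(C)C)[n:8][n:1]1` the new bond is N6-N8, and the drawing has no bond that breaks.

B: What does each end of that bond start as?

A: N8 is the terminal nitrogen of the diazo group. It has a formal negative charge and is bonded to N1, which carries the formal positive charge and stands on C7. N6 is the nitrogen doubly bonded to C4, and it bears the trimethylsilylmethyl group. C7 also holds the ethyl group, and C4 links C7 to the rest of the chain.

B: So the chain closes on itself. What else has to change in the skeleton?

A: C4-C7 rises to a double bond, and N6-C4 and C7-N1 each drop to a single bond. The product has a five-membered ring with no formal charges left.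

A: As drawn, from left to right, this step is a ring closure of an alpha-diazoimine to a 1,2,3-triazole.

B: Where do the structures come from?

A: The saddle point and the minima on both sides were optimised at B3LYP-D3(BJ)/def2-SVP, in the gas phase. Every other level is a single point on those structures.

B: Then the open questions. How high is the barrier, and how far does it differ from one level to the next? And what does the reaction energy come to?

A: One convention ahead of the numbers: unless something else is named, barriers are counted from the reactant at its lowest located minimum and given in electronic energy, in the gas phase, at B3LYP-D3(BJ)/def2-SVP.

B: Start with the differences. Take B3LYP/6-31G(d) on those structures. What does it do to the barrier?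

A: In the calculation, with B3LYP-D3(BJ)/def2-SVP as the reference, B3LYP/6-31G(d)//B3LYP-D3(BJ)/def2-SVP moves the barrier, counted from the reactant at its lowest located minimum, by no more than 0.3 kcal/mol, in electronic energy in the gas phase: the two values count as about the same.

B: Next ωB97X-D/def2-SVP, on the same structures?

A: Here, with B3LYP-D3(BJ)/def2-SVP as the reference, ωB97X-D/def2-SVP//B3LYP-D3(BJ)/def2-SVP moves the barrier, counted from the reactant at its lowest located minimum, by no more than 0.6 kcal/mol, in electronic energy in the gas phase: the two values count as about the same.

B: And ωB97X-D/def2-TZVP, with the same method name and another basis set?

A: With B3LYP-D3(BJ)/def2-SVP as the reference, ωB97X-D/def2-TZVP//B3LYP-D3(BJ)/def2-SVP gives a barrier, counted from the reactant at its lowest located minimum, that is 1.8 kcal/mol higher, in electronic energy in the gas phase.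

B: Those are differences. What are the barriers themselves, in the same order, opening with the level of the geometry?

A: The step has a barrier that comes to 9.4 kcal/mol in electronic energy above the reactant at its lowest located minimum at B3LYP-D3(BJ)/def2-SVP in the gas phase. The calculation then shows a barrier that comes to 9.7 kcal/mol in electronic energy above the reactant at its lowest located minimum at B3LYP/6-31G(d)//B3LYP-D3(BJ)/def2-SVP in the gas phase. Next in line stands a barrier that comes to 10.0 kcal/mol in electronic energy above the reactant at its lowest located minimum at ωB97X-D/def2-SVP//B3LYP-D3(BJ)/def2-SVP in the gas phase. The last of the set is a barrier that comes to 11.2 kcal/mol in electronic energy above the reactant at its lowest located minimum at ωB97X-D/def2-TZVP//B3LYP-D3(BJ)/def2-SVP in the gas phase.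

B: Now the reaction energy, from the reactant to the product, in the same order.

A: The step ends with a reaction energy of -23.4 kcal/mol in electronic energy between the reactant and the product, each at its lowest located minimum at B3LYP-D3(BJ)/def2-SVP in the gas phase. Next comes a reaction energy of -23.3 kcal/mol in electronic energy between the reactant and the product, each at its lowest located minimum at B3LYP/6-31G(d)//B3LYP-D3(BJ)/def2-SVP in the gas phase. After that stands a reaction energy of -30.3 kcal/mol in electronic energy between the reactant and the product, each at its lowest located minimum at ωB97X-D/def2-SVP//B3LYP-D3(BJ)/def2-SVP in the gas phase. The last value is a reaction energy of -27.6 kcal/mol in electronic energy between the reactant and the product, each at its lowest located minimum at ωB97X-D/def2-TZVP//B3LYP-D3(BJ)/def2-SVP in the gas phase.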